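Study notes, groups on the reacting atoms, straight off the drawing: `CO[C:7](=[O:2])[CH-:3][N+:9]#[C:6]c1ccccc1>>CO[c:7]1[o:2][c:6](-c2ccccc2)[n:9][cH:3]1`. C6 carries a phenyl ring and is triple-bonded to N9, which has the formal plus charge. N9 is joined to C3, which has one hydrogen and the formal minus charge. C3 is joined to C7, the carbonyl carbon of a methyl ester: the methoxy group and the carbonyl oxygen O2 both sit on C7. O2, C7, C3, N9 and C6 make an open chain, with O2 and C6 at its ends. As drawn, from left to right, this step is a ring closure of a C-acyl nitrile ylide to an oxazole. One bond forms, C6-O2, between those two ends of the chain. C7-O2 drops to a single bond and C3-C7 rises to a double bond. C6-N9, a triple bond in the ylide, is a double bond in the oxazole. The formal charges on N9 and C3 are gone in the oxazole. New in it is a five-membered ring of these five atoms: C6 bears the phenyl ring, C7 the methoxy group, C3 its hydrogen. Both barriers start from the reactant at its lowest located minimum; B3LYP-D3(BJ)/def2-SVP is the level of geometries, harmonic frequencies and energies alike; the gas is ideal, 1 atm, 298.15 K; in this class one molecule passes through the saddle point. The Gibbs free energy of activation is the electronic barrier plus the changes in zero-point energy and thermal enthalpy, plus the entropy term, which is minus the temperature times the change in entropy. In free energy the barrier of this step reads 7.2 kcal/mol, in electronic energy 6.6 kcal/mol: they differ by the correction, +0.6 kcal/mol. Taken alone the entropy term amounts to +1.5 kcal/mol; with one molecule, translation is kept and rotation nearly so, and what changes is vibration. 54 steps of the class are counted: their median correction is +0.9 kcal/mol, and four of five run from 0.0 kcal/mol to +1.6 kcal/mol; this step's correction lies inside that range. The class's lesson for a further step: electronic barrier plus 0.9 kcal/mol for the barrier in free energy; a margin of 0.9 kcal/mol covered at least four in five counted steps. Here: 7.5 kcal/mol by the sum, 7.2 kcal/mol by the calculation: 0.3 kcal/mol apart, inside the margin.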